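I write the reaction down as drawn: `C(=C\C(/C=C/c1ccc(OC)cc1)=O)/c1ccc(c(c1)OC)OC[C:6]#[CH:8].[N:4](=[N+:5]=[N-:1])c1ccc(OC)cc1>>c1(OC)ccc(/C=C/C(=O)/C=C/c2ccc(OC[c:6]3[cH:8][n:1][n:5][n:4]3-c3ccc(OC)cc3)c(OC)c2)cc1`. I take the alkyne of the substrate. C8 is the terminal carbon and carries the hydrogen. C6 is the inner carbon and carries a methylene group. The oxygen on that methylene group ties it to an aromatic ring, and that ring has a methoxy group on the neighbouring ring carbon. The ketone and its two carbon-carbon double bonds hang on through that ring, and none of them sits next to C6 or C8. Now the anisyl azide. N4 carries the anisyl ring, N5 is the middle nitrogen with the formal plus charge, and N1 is the terminal nitrogen with the formal minus charge.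

The reaction is a cycloaddition of an azide to a terminal alkyne that gives the 1,5-triazole.

I read the product atom by atom. C8-N1 forms. C6-N4 forms. So the two atoms that carry substituents become neighbours, and C8 keeps its hydrogen. C8-C6 is drawn triple in the substrate and is a ring bond in the product. N4-N5 and N5-N1 are ring bonds in the product too.

That gives me my questions. Are the two new bonds equally long at the saddle point? What do the alkyne bond and the two azide bonds look like there? Which partner gives up charge? How high is the barrier? Where does the step finish? The neural network potential OrbMol v2 supplied the energies and geometries. The potential was built to copy ωB97M-V/def2-TZVPD. A small network taught on related steps at the potential's target DFT level corrected geometries and energies alike.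

I take the lengths. C6-N4 in the transition state, 2.17 Å, is longer than C8-N1, 2.11 Å. That settles the first question, and I move on to the bonds themselves. GFN2-xTB provided the Wiberg bond orders and the charges. The two new bonds show a bond order of 0.29 for C8-N1 at the saddle and a bond order of 0.23 for C6-N4. The alkyne bond and the two azide bonds carry a bond order of 2.58 for C8-C6, a bond order of 1.44 for N4-N5 and a bond order of 2.08 for N5-N1.

Now the charge. The substrate has given up electron density at the transition state, and the anisyl azide has taken up electron density at the saddle point.

I set the other picture beside this one. It has a C8-N1 length of 1.36 Å at the end of the path and C6-N4 at 1.36 Å at the end of the path.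

Energies remain. I fix the terms: barriers are counted from the complex of both partners, in gas-phase electronic energy. How high is the climb? The calculation shows a 25.8 kcal/mol barrier. And the balance of the whole step? I write down a -64.0 kcal/mol reaction energy between the two end minima. The start is one located arrangement of the partners, in one conformer, which need not be the lowest.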